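Which alkyne carbon ends up on the aryl-bearing nitrogen when `[N-]=[N+]=Nc1cccc(Cl)c1` meets `C#CCOC`?

Reading the labels, for my own sake. In the azide, `Clc1cccc([N:7]=[N+:8]=[N-:3])c1`, N7 carries the chlorophenyl ring, N8 is the central nitrogen and N3 is the terminal one. In the alkyne, `COC[C:4]#[CH:5]`, C4 carries the methoxymethyl group and C5 carries the hydrogen. The azide offers two ends, N7 and N3, and the alkyne offers two ends, C4 and C5. Each azide end has to find one alkyne carbon, which gives exactly two pairings. Whichever way the molecules join, a five-membered ring with three nitrogens and two carbons closes. In one product the chlorophenyl ring and the methoxymethyl group stand on neighbouring ring atoms; in the other, the ring carbon with the hydrogen stands between them.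

Now the fork itself. One way is `Clc1cccc([N:7]=[N+:8]=[N-:3])c1.COC[C:4]#[CH:5]>>COC[c:4]1[n:3][n:8][n:7](-c2cccc(Cl)c2)[cH:5]1`: N7-C5 forms and N3-C4 forms, and this path goes by the name substituted carbon at terminal nitrogen. The other way is `Clc1cccc([N:7]=[N+:8]=[N-:3])c1.COC[C:4]#[CH:5]>>COC[c:4]1[n:7](-c2cccc(Cl)c2)[n:8][n:3][cH:5]1`: N7-C4 forms and N3-C5 forms, and this path goes by the name substituted carbon at substituted nitrogen.

Charges are IAO charges and bond orders are Wiberg bond orders in the IAO basis, at B3LYP-D3(BJ)/def2-SVP. With those definitions noted, here is what is open: how far have the new bonds come at each transition state, how high is each barrier, which pairing comes out with the smaller barrier, and what separates the two saddle points?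

Walk the azide and the alkyne toward each other along the pairing of C4 with N3. The optimised structure has N7-C5 at 2.21 Å and N3-C4 at 2.14 Å at the transition state of the substituted carbon at terminal nitrogen path. The other pairing brings C4 to N7. There the saddle point shows N7-C4 at 2.27 Å and N3-C5 at 2.09 Å at the transition state of the substituted carbon at substituted nitrogen path.

Now the heights. Unless the sentence names something else, read every energy as electronic energy at ωB97M-V/def2-TZVP on geometries from B3LYP-D3(BJ)/def2-SVP in the gas phase and every barrier as measured from the separated molecules. Both paths start from the same azide and the same alkyne. Side by side, from the substituted carbon at substituted nitrogen path to the substituted carbon at terminal nitrogen path the barrier in electronic energy above the separated molecules at ωB97M-V/def2-TZVP//B3LYP-D3(BJ)/def2-SVP in the gas phase goes up by 1.3 kcal/mol, from 17.4 kcal/mol to 18.7 kcal/mol. On these barriers, the substituted carbon at substituted nitrogen path is favoured over the substituted carbon at terminal nitrogen path, of the paths computed.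

What about the two products? The reaction energy in electronic energy between the separate, relaxed molecules of the two sides at ωB97M-V/def2-TZVP//B3LYP-D3(BJ)/def2-SVP in the gas phase on the substituted carbon at substituted nitrogen path, -73.3 kcal/mol, and that on the substituted carbon at terminal nitrogen path, -72.7 kcal/mol, are about the same.

Back to the saddle points, one question at a time. Where do they stand along their paths? The transition state is early in both paths. Within each saddle point, how do the two new bonds stand to one another? N7-C4 at the transition state of the substituted carbon at substituted nitrogen path, 2.27 Å, is longer than N3-C5, 2.09 Å. N7-C5 at the transition state of the substituted carbon at terminal nitrogen path, 2.21 Å, is longer than N3-C4, 2.14 Å. Counting progress, N3-C4 and N7-C5 are about equally far along at the transition state of the substituted carbon at terminal nitrogen path.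

And the charges on the two azide ends? The two paths are about the same in the charge on N7 and the charge on N3, all at the transition state. That leaves the alkyne carbons. One saddle point has -0.02 e on C4 at the transition state of the substituted carbon at substituted nitrogen path and -0.21 e on C5. The other has -0.05 e on C4 at the transition state of the substituted carbon at terminal nitrogen path and -0.19 e on C5.

Another pair of barriers belongs in these notes: the barrier in electronic energy above the separated molecules at B3LYP-D3(BJ)/def2-SVP in the gas phase on the substituted carbon at terminal nitrogen path, 12.8 kcal/mol, is higher than that on the substituted carbon at substituted nitrogen path, 9.8 kcal/mol.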